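What can be trusted before any energy enters? Only the drawing: `Fc1c(F)c(F)c(C[C:9]#[CH:6])c(F)c1F.Cl[B:2](Cl)[Cl:3]>>Fc1c(F)c(F)c(C/[C:9](=[CH:6]/[Cl:3])[B:2](Cl)Cl)c(F)c1F`. C6 carries a single hydrogen and sits at the open end of the triple bond. C9, next to it, carries a methylene group, and that methylene group links it to a benzene ring with five fluorines. The other molecule has nothing but chlorines on B2, three of them, and Cl3 is one of these. On the right, C9 carries B2 with two chlorines, and C6 carries Cl3 and its hydrogen. So two bonds form, C9-B2 and C6-Cl3, and one breaks, B2-Cl3. The ring, its fluorines and the methylene group stand the same on both sides of the drawing.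

The step drawn here, read from left to right, is a haloboration of an alkyne, boron and the halogen adding to one side over four centres.

What has to be known next is where the structures of the path come from. The saddle point and the minima on both sides were optimised at B3LYP-D3(BJ)/def2-SVP, and every other level here is a single point on those geometries. How high is the barrier of this step, then, and how far apart do the numbers stand from level to level? A sceptic fixes the ground before taking any number. The setting, unless another is named: electronic energy, B3LYP-D3(BJ)/def2-SVP, the gas phase, with a barrier measured from the separated molecules.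

What does a change of basis set alone do to this saddle point? In electronic energy in the gas phase, the change from B3LYP-D3(BJ)/def2-SVP to B3LYP-D3(BJ)/def2-TZVP//B3LYP-D3(BJ)/def2-SVP raises the barrier, counted from the separated molecules, by 5.3 kcal/mol. And a change of functional on the same basis set? In electronic energy in the gas phase, the change from B3LYP-D3(BJ)/def2-SVP to PBE0-D3(BJ)/def2-SVP//B3LYP-D3(BJ)/def2-SVP lowers the barrier, counted from the separated molecules, by 2.6 kcal/mol. What happens when functional and basis set both change? In electronic energy in the gas phase, the change from B3LYP-D3(BJ)/def2-SVP to ωB97M-V/def2-TZVP//B3LYP-D3(BJ)/def2-SVP raises the barrier, counted from the separated molecules, by 5.3 kcal/mol. Two levels remain, which share a functional and differ in basis set. For the first of them, in electronic energy in the gas phase, the change from B3LYP-D3(BJ)/def2-SVP to ωB97X-D/6-311+G(d,p)//B3LYP-D3(BJ)/def2-SVP raises the barrier, counted from the separated molecules, by 5.7 kcal/mol. For the second, in electronic energy in the gas phase, the change from B3LYP-D3(BJ)/def2-SVP to ωB97X-D/def2-TZVP//B3LYP-D3(BJ)/def2-SVP raises the barrier, counted from the separated molecules, by 8.1 kcal/mol.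

Shifts alone leave the height of the saddle point open. What are the barriers themselves, taken in the same order? Level after level on the same structures (the saddle point and the minima on both sides, from B3LYP-D3(BJ)/def2-SVP), the barrier in electronic energy above the separated molecules in the gas phase reads 12.5 kcal/mol at B3LYP-D3(BJ)/def2-SVP, 17.8 kcal/mol at B3LYP-D3(BJ)/def2-TZVP, 9.9 kcal/mol at PBE0-D3(BJ)/def2-SVP, 17.8 kcal/mol at ωB97M-V/def2-TZVP, 18.2 kcal/mol at ωB97X-D/6-311+G(d,p) and 20.6 kcal/mol at ωB97X-D/def2-TZVP.

A barrier speaks for only one part of the path. What separates the two ends of the step, the alkyne with its partner on one side and the single product on the other? The step shows a reaction energy that comes to -21.8 kcal/mol in electronic energy between the separate, relaxed molecules of the two sides at B3LYP-D3(BJ)/def2-SVP in the gas phase, and beside it stands a reaction energy that comes to -17.9 kcal/mol in electronic energy between the separate, relaxed molecules of the two sides at B3LYP-D3(BJ)/def2-TZVP//B3LYP-D3(BJ)/def2-SVP in the gas phase. Then come a reaction energy that comes to -24.3 kcal/mol in electronic energy between the separate, relaxed molecules of the two sides at PBE0-D3(BJ)/def2-SVP//B3LYP-D3(BJ)/def2-SVP in the gas phase and a reaction energy that comes to -17.5 kcal/mol in electronic energy between the separate, relaxed molecules of the two sides at ωB97M-V/def2-TZVP//B3LYP-D3(BJ)/def2-SVP in the gas phase. The remaining pair is a reaction energy that comes to -18.6 kcal/mol in electronic energy between the separate, relaxed molecules of the two sides at ωB97X-D/6-311+G(d,p)//B3LYP-D3(BJ)/def2-SVP in the gas phase and a reaction energy that comes to -18.0 kcal/mol in electronic energy between the separate, relaxed molecules of the two sides at ωB97X-D/def2-TZVP//B3LYP-D3(BJ)/def2-SVP in the gas phase.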